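Which groups sit at the reacting atoms? Read them off the drawing, `c1coc(C/[C:3](=[O+:5]/[O-:2])[CH2:9]c2ncco2)n1>>c1coc(C/[C:3]([O:5][OH:2])=[CH:9]/c2ncco2)n1`: C3 bears two methylene groups, and each methylene carbon bears an oxazole ring, joined through the ring carbon that stands between the ring oxygen and the ring nitrogen. The step drawn here, read from left to right, is a 1,4-shift of a hydrogen from the syn alkyl group of a carbonyl oxide to its end oxygen. What is the reactant, atom by atom? It is a carbonyl oxide with two identical substituents on its carbon. C3 is double-bonded to O5, and O5 is single-bonded to O2. O5 carries the formal plus charge, O2 the formal minus charge. Which of the two methylene groups takes part? The one labelled C9, which holds two hydrogens, one of them H9. What links C9 to O2? A chain of four atoms: C9, C3, O5, O2. Now, which bonds must change? H9-C9 breaks and H9-O2 forms, so one bond to hydrogen is lost and one is made. C9-C3 rises to a double bond, and C3-O5 drops to a single bond. And what is new in the product, `[OH:2][O:5]/[C:3](=[CH:9]\c1ncco1)Cc1ncco1`? It is a hydroperoxide: O2 now bears the former H9, the formal charges are gone, and C9 keeps one hydrogen and its oxazole ring beside the new double bond to C3. B3LYP-D3(BJ)/def2-SVP, gas phase, for energies, geometries and harmonic frequencies alike; in this class one molecule passes through the saddle point, and both barriers count from the reactant at its lowest located minimum. No vibration is ever at rest; what all of them keep at absolute zero is the zero-point energy, and its change enters the barrier. This step's barrier goes from 20.1 kcal/mol in electronic energy to 17.5 kcal/mol with zero-point energy: by -2.6 kcal/mol. In the 52 steps counted for this class the median correction is -2.7 kcal/mol, four in five from -3.1 kcal/mol to -2.4 kcal/mol; this step's correction lies inside that range. The rule to carry over: electronic barrier less 2.7 kcal/mol gives the barrier with zero-point energy, within 0.4 kcal/mol for at least four in five counted steps. 20.1 kcal/mol less 2.7 kcal/mol leaves 17.4 kcal/mol; computed: 17.5 kcal/mol; the gap, 0.1 kcal/mol, lies inside the margin.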